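Look at the drawing first: `N#C[C:9]1=[C:2](c2ccccc2Cl)[C@H:1]2O[C@@H:3]1[CH:6]=[CH:5]2>>N#C[c:9]1[c:2](-c2ccccc2Cl)[cH:1]o[cH:3]1.[CH:5]#[CH:6]`. C9 carries the cyano group and C2 carries the ortho-chlorophenyl ring, and those two carbons share the ring double bond. C1 sits next to C2 and C3 sits next to C9. Each of these two carbons carries one hydrogen, and the oxygen bridge ties them to each other. The five atoms C1, C2, C9, C3 and that oxygen already make a ring. C5 and C6 form the other bridge, a plain double bond with one hydrogen on each carbon.

C1-C5 and C3-C6 break, and C5 and C6 leave as `C#C`. In the furan product, `N#C[c:9]1[cH:3]o[cH:1][c:2]1-c1ccccc1Cl`, C1-C2 and C9-C3 gain double-bond character. The step drawn here, read from left to right, is a retro-Diels-Alder loss of an alkyne from a 7-oxanorbornadiene to a furan.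

The forecaster reasoned that opening the bicyclic frame and reaching the furan ring would favor fragmentation. It argued that giving up two carbon-carbon single bonds for two extra pi bonds would cost more than that. The forecaster concluded that the step should be uphill, with the cyano and aryl groups easing the cost somewhat. The forecaster pictured a synchronous transition state with both bonds breaking in concert. It expected the cyano group to affect that transition state only mildly. It reasoned that the barrier should lie above the reaction energy.

Unless something else is named, an energy here is an electronic energy at ωB97M-V/def2-TZVP on geometries from B3LYP-D3(BJ)/def2-SVP in the gas phase, and a barrier is counted from the reactant at its lowest located minimum. The calculation finds a barrier of 43.1 kcal/mol in electronic energy above the reactant at its lowest located minimum at ωB97M-V/def2-TZVP//B3LYP-D3(BJ)/def2-SVP in the gas phase. The blind forecast of 36.0 kcal/mol for the barrier in electronic energy above the reactant at its lowest located minimum at ωB97M-V/def2-TZVP//B3LYP-D3(BJ)/def2-SVP in the gas phase lies 7.1 kcal/mol under the calculated value.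

With zero-point energy included, the step shows a barrier of 39.8 kcal/mol in electronic energy with zero-point energy above the reactant at its lowest located minimum at ωB97M-V/def2-TZVP//B3LYP-D3(BJ)/def2-SVP in the gas phase. Enthalpy comes next, with a barrier of 40.4 kcal/mol in enthalpy above the reactant at its lowest located minimum at ωB97M-V/def2-TZVP//B3LYP-D3(BJ)/def2-SVP in the gas phase.

Next comes the quantity that goes into the rate of a step: the full cost of reaching the saddle point from the reactant once temperature and molecular motion are counted in. The harmonic treatment gives a barrier of 39.0 kcal/mol in free energy (harmonic, 1 atm) above the reactant at its lowest located minimum at ωB97M-V/def2-TZVP//B3LYP-D3(BJ)/def2-SVP in the gas phase. The other standard state gives a barrier of 39.0 kcal/mol in free energy (harmonic, 1 M) above the reactant at its lowest located minimum at ωB97M-V/def2-TZVP//B3LYP-D3(BJ)/def2-SVP in the gas phase. Treating the low modes after Grimme gives a barrier of 39.2 kcal/mol in free energy (low modes after Grimme, 1 atm) above the reactant at its lowest located minimum at ωB97M-V/def2-TZVP//B3LYP-D3(BJ)/def2-SVP in the gas phase. Its other standard state then gives a barrier of 39.2 kcal/mol in free energy (low modes after Grimme, 1 M) above the reactant at its lowest located minimum at ωB97M-V/def2-TZVP//B3LYP-D3(BJ)/def2-SVP in the gas phase.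

Back in electronic energy, a second starting point gives a barrier of 42.3 kcal/mol in electronic energy above the minimum at the reactant end of the path at ωB97M-V/def2-TZVP//B3LYP-D3(BJ)/def2-SVP in the gas phase.

Now for where the step leads. The path ends on a 14.5 kcal/mol reaction energy in electronic energy between the minima at the two ends of the path at ωB97M-V/def2-TZVP//B3LYP-D3(BJ)/def2-SVP in the gas phase. The same two ends show a 12.0 kcal/mol reaction energy in electronic energy between the minima at the two ends of the path at B3LYP-D3(BJ)/def2-SVP in the gas phase. The separated molecules show a 19.4 kcal/mol reaction energy in electronic energy between the separate, relaxed molecules of the two sides at ωB97M-V/def2-TZVP//B3LYP-D3(BJ)/def2-SVP in the gas phase. The blind forecast of 13.0 kcal/mol for the reaction energy in electronic energy between the separate, relaxed molecules of the two sides at ωB97M-V/def2-TZVP//B3LYP-D3(BJ)/def2-SVP in the gas phase lies 6.4 kcal/mol under the calculated value.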